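`C[C:5]#[N+:10][CH-:4]/[CH:7]=[C:2](/c1cc(F)cc(F)c1)[CH3:9]`

H9-C5 has to be made and H9-C9 has to be broken in `C[C:5]#[N+:10][CH-:4]/[CH:7]=[C:2](/c1cc(F)cc(F)c1)[CH3:9]>>C/[CH:5]=[N:10]/[CH:4]=[CH:7]\[C:2](c1cc(F)cc(F)c1)=[CH2:9]`. The step drawn here, read from left to right, is a [1,6] shift of hydrogen from a methyl group, cis to the dipole on the far carbon of the vinyl group, to the nitrile carbon of a C-vinyl nitrile ylide, giving a 2-azatriene.

What does the reactant hold at its reacting atoms? C9 is a methyl carbon that carries H9 and two further hydrogens, and it is bonded to C2. C2 also bears a phenyl ring with fluorine on both meta positions, and a double bond joins it to C7, which carries one hydrogen. C7 is bonded to C4, a carbon with one hydrogen and the formal negative charge. C4 is bonded to N10, which has the formal positive charge. The nitrile carbon C5 stands triply bonded to N10, and it bears a methyl group of its own and no hydrogen.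

How far apart are the two carbons that share H9 in this step? C9 and C5 are the ends of a chain of six atoms, with C2, C7, C4 and N10 between them.

What is new in the product? The product carries no formal charge. C9-C2 rises to a double bond, which makes C9 a methylene end with two hydrogens. C7-C4 rises to a double bond, and C2-C7 drops to a single bond. C5 now bears the former H9 and its methyl group, with a double bond to N10.

The two barriers told here count from the reactant at its lowest located minimum; in this class one molecule passes through the saddle point; all at B3LYP-D3(BJ)/def2-SVP in the gas phase, the geometries and harmonic frequencies too. The energy that vibrations keep at absolute zero, the zero-point energy, differs between starting point and saddle point: that difference is added to the electronic barrier. This step shows 12.8 kcal/mol as electronic barrier and 10.6 kcal/mol with zero-point energy, hence a correction of -2.2 kcal/mol. 166 steps of the class are counted: their median correction is -2.2 kcal/mol, and four of five run from -2.5 kcal/mol to -2.0 kcal/mol; this step's correction lies inside that range. Take 2.2 kcal/mol off a further step's electronic barrier to estimate its barrier with zero-point energy; of the class's counted steps at least four in five lay within the margin, 0.3 kcal/mol. Applied here the rule yields 10.6 kcal/mol, the calculation 10.6 kcal/mol; that leaves 0.0 kcal/mol, which is inside the margin.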